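Can you walk me through what this carbene does to this alkyne, and what barrier the calculation gives for it?

Start with the drawing and with the groups on the atoms that react: `[F:5][C:6][F:9].CC(C)(c1cccc(C#N)c1)[C:1]#[CH:2]>>CC(C)(c1cccc(C#N)c1)[C:1]1=[CH:2][C@@:6]1([F:5])[F:9]`. As drawn, from left to right, this step is an addition of a singlet carbene to an alkyne (a cyclopropene forms).

Take the carbene `[F:5][C:6][F:9]` on its own. Its carbon, C6, bears two fluorine atoms, F5 and F9, and nothing else. That gives it two bonds in all and no hydrogen. The other molecule, `[CH:2]#[C:1]C(C)(C)c1cccc(C#N)c1`, ends in a triple bond between C1 and C2. C2 is the terminal carbon and carries one hydrogen. C1 is joined to a carbon that bears two methyl groups and a benzene ring. On that ring a cyano group stands meta to the point of attachment, and it is the one substituent the ring carries beyond the side chain.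

The new bonds are C6-C2 and C6-C1, and both start from the one carbene carbon. C2-C1, drawn as a triple bond in the alkyne, is drawn as a double bond in the product `CC(C)([C:1]1=[CH:2][C:6]1([F:5])[F:9])c1cccc(C#N)c1`. C1, C2 and C6 make up a three-membered ring there, with the double bond inside the ring and F5 and F9 on C6, the ring atom outside that double bond.

The structures are the gas-phase ones throughout, and a solvent model is laid on them in single-point calculations; a barrier is counted from the separated molecules; the level is B3LYP-D3(BJ)/def2-SVP throughout, and the kind of energy is electronic. For this step the calculation gives a barrier of 4.9 kcal/mol in a conductor-like polarizable continuum model of acetonitrile and of 3.0 kcal/mol in the SMD (solvation model based on density) continuum model of acetonitrile, a shift of -1.9 kcal/mol with the change of model. In the class as counted, 95 steps, a median shift of -1.9 kcal/mol is found, and a span of -2.2 kcal/mol to -1.3 kcal/mol for eight of ten; this step, itself counted, lies within that span. If a further step of this class is in question, take 1.9 kcal/mol off its barrier in the conductor-like model of acetonitrile to estimate the one in the SMD model of acetonitrile, plus or minus 0.6 kcal/mol (so far does the span reach from its median); what the margin covers is the shift's spread among the counted steps, not a model's error. Put to this step, the rule gives 4.9 kcal/mol less 1.9 kcal/mol, or 3.0 kcal/mol: to the tenth the barrier computed in the SMD model of acetonitrile; had nothing been taken off, 1.9 kcal/mol would lie between the two. On the same geometries the more reliable ωB97M-V/def2-TZVP puts this step's gas-phase barrier 7.3 kcal/mol higher than B3LYP-D3(BJ)/def2-SVP does.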